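In `C[C:6]#[C:3]C` a methyl group sits on each carbon of the triple bond, C6 and C3. In `C[B:2](C)[Br:4]` boron B2 carries two methyl groups and the bromine Br4. The step as drawn is `C[C:6]#[C:3]C.C[B:2](C)[Br:4]>>C/[C:6](=[C:3](\C)[Br:4])[B:2](C)C`.

The step drawn here, read from left to right, is a haloboration of an alkyne, boron and the halogen adding to one side over four centres.

Two bonds form, C6-B2 and C3-Br4, and one breaks, B2-Br4. C6 and C3 stay joined, each keeps its methyl group, and both methyl groups stay on B2.

What should happen, going by these structures alone? The forecaster reasoned that the empty p orbital on B2 would drive the step. It reasoned that the two methyl groups on the triple bond would make it richer in electrons, so the triple bond should donate into boron as the path's opening move. That donation should pull C6 toward B2 and build positive character on C3. Br4 should then swing across to C3 once that character had developed.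

The forecaster expected the two methyl groups on boron to blunt its Lewis acidity and make the step costlier. The forecaster thought a large and polarizable bromine would transfer easily. It judged the barrier from the balance of these effects. The forecaster concluded that C6-B2 would change before B2-Br4 yields. It inferred that the transition state would be central, and that the sequence of boron attack and bromine migration would give a path in two stages.

Now the path itself. Barriers are counted from the complex of the two partners; unless something else is named they are given in electronic energy, in the gas phase, at B3LYP-D3(BJ)/def2-SVP. By bond order is meant the Wiberg bond order in the IAO basis.

Take C6-B2 and B2-Br4: at 26% of the stretch of the path in which the bonds change the electronic energy at B3LYP-D3(BJ)/def2-SVP in the gas phase is 11.8 kcal/mol above the complex of the two partners, with C6-B2 at 1.97 Å (bond order 0.37), C3-Br4 at 2.89 Å (0.02), B2-Br4 at 2.06 Å (0.90).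

Where does the transition state lie? The transition state lies at 45% of the stretch of the path in which the bonds change. The blind forecast that the transition state would be central holds: judged by how far the bond changes have come at the transition state, 44% on average (under 40% early, over 60% late), the transition state is central; the per cent of the stretch says where it lies on the way, which is another measure.

How high is the barrier? The calculation gives a barrier of 16.6 kcal/mol in electronic energy above the complex of the two partners at ωB97M-V/def2-TZVP//B3LYP-D3(BJ)/def2-SVP in the gas phase. The path itself shows a barrier of 15.2 kcal/mol in electronic energy above the complex of the two partners at B3LYP-D3(BJ)/def2-SVP in the gas phase. The blind forecast of 17.0 kcal/mol for the barrier in electronic energy above the complex of the two partners at B3LYP-D3(BJ)/def2-SVP in the gas phase was 1.8 kcal/mol too high, which counts as a hit.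

Now take C3-Br4: at 49% of the stretch of the path in which the bonds change the electronic energy at B3LYP-D3(BJ)/def2-SVP in the gas phase is 15.0 kcal/mol above the complex of the two partners, with C6-B2 at 1.68 Å (bond order 0.69), C3-Br4 at 2.59 Å (0.29), B2-Br4 at 2.22 Å (0.67).

The point at 49% of that stretch is not the path's end: its energy stands 21.5 kcal/mol above the minimum at the product end of the path. The calculation has a reaction energy in electronic energy between the minima at the two ends of the path at B3LYP-D3(BJ)/def2-SVP in the gas phase that comes to -6.5 kcal/mol.

Do the bonds change together or one after the other? Along the path C6-B2 changes before C3-Br4. Concerning the two bonds at boron, the blind forecast that C6-B2 would change before B2-Br4 along the path has the numbers leaning for it: they put C6-B2 ahead, though not by enough on every measure for a firm call. The forecast that the path would run in two stages does not hold: the path has a single stage.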